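When an azide adds across a triple bond that carries a furan ring, which nitrogen ends up on which carbon?

Start with what stands on the reacting atoms, as drawn in `CC(C)[N:7]=[N+:2]=[N-:1]` and `c1coc([C:9]#[CH:8])c1`. The azide is a chain of three nitrogens. N7 carries the isopropyl group, N2 sits in the middle, and N1 at the far end carries no group at all. On the other partner, C9 carries the furan ring and C8 carries only a hydrogen.

Two pairings of the ends are possible, and each closes a new five-membered ring. The first is the substituted carbon at substituted nitrogen path, `CC(C)[N:7]=[N+:2]=[N-:1].c1coc([C:9]#[CH:8])c1>>CC(C)[n:7]1[n:2][n:1][cH:8][c:9]1-c1ccco1`, where N7-C9 forms and N1-C8 forms. In its product N7 and C9 are bonded to each other, with the isopropyl group and the furan ring on neighbouring ring atoms. The second is the substituted carbon at terminal nitrogen path, `CC(C)[N:7]=[N+:2]=[N-:1].c1coc([C:9]#[CH:8])c1>>CC(C)[n:7]1[n:2][n:1][c:9](-c2ccco2)[cH:8]1`, where N7-C8 forms and N1-C9 forms. In that product C8 stands between N7 and C9.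

Now, what would the structures alone suggest? The forecaster reasoned that the furan ring would donate electrons and would push the filled orbital of the triple bond toward C8. It mistakenly expected the empty orbital of the azide to have its larger lobe on N7, when that lobe in fact lies on the terminal nitrogen, N1. On that mistaken premise, matching large lobe to large lobe would put N7 on C8 and N1 on C9. The forecaster thought that the isopropyl group and the furan ring would have to approach each other on the rival path, and that this would raise its barrier. The forecaster judged that the two effects would reinforce each other. The forecaster expected that the substituted carbon at terminal nitrogen path would have the lower barrier.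

The setting, unless another is named: electronic energy, ωB97M-V/def2-TZVP//B3LYP-D3(BJ)/def2-SVP, the gas phase, with a barrier measured from the separated molecules. The blind forecast that the substituted carbon at terminal nitrogen path would have the lower barrier does not hold: the barrier in electronic energy above the separated molecules at ωB97M-V/def2-TZVP//B3LYP-D3(BJ)/def2-SVP in the gas phase on the substituted carbon at terminal nitrogen path, 18.0 kcal/mol, and that on the substituted carbon at substituted nitrogen path, 18.3 kcal/mol, are about the same.

To see what lies behind those figures, follow each path to its transition state, where the reacting atoms form a ring of five atoms. By bond order is meant the Wiberg bond order in the IAO basis, by charge the IAO charge, at B3LYP-D3(BJ)/def2-SVP.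

Take the path where N7 meets C9 and N1 meets C8: N1-C8 at the transition state of the substituted carbon at substituted nitrogen path, 2.10 Å, is shorter than N7-C9, 2.26 Å. As for progress, at the transition state of the substituted carbon at substituted nitrogen path, N1-C8 and N7-C9 are about equally far along. The two carbons of the old triple bond carry a charge of -0.20 e on C8 at the transition state of the substituted carbon at substituted nitrogen path and a charge of -0.04 e on C9.

Now the path that pairs N7 with C8 and N1 with C9: N1-C9 at the transition state of the substituted carbon at terminal nitrogen path, 2.29 Å, is longer than N7-C8, 2.13 Å. Here again the progress of the two bonds can be compared: at the transition state of the substituted carbon at terminal nitrogen path, N7-C8 and N1-C9 are about equally far along. The same two carbons carry a charge of -0.19 e on C8 at the transition state of the substituted carbon at terminal nitrogen path and a charge of -0.07 e on C9.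

Set the two saddle points side by side, and the two paths are about the same in the charge on N7 and the charge on N1, all at the transition state. Seen along the reaction coordinate, the transition state is early in both paths.

With both saddle points in view, go back to the two barriers: the barrier in electronic energy above the separated molecules at ωB97M-V/def2-TZVP//B3LYP-D3(BJ)/def2-SVP in the gas phase of the substituted carbon at substituted nitrogen path and that of the substituted carbon at terminal nitrogen path lie 0.3 kcal/mol apart, which counts as about the same. The substituted carbon at terminal nitrogen path and the substituted carbon at substituted nitrogen path lie too close to name a winner.

Beyond the saddle points lie the two products, `CC(C)n1nncc1-c1ccco1` and `CC(C)n1cc(-c2ccco2)nn1`. For the overall step, the reaction energy in electronic energy between the separate, relaxed molecules of the two sides at ωB97M-V/def2-TZVP//B3LYP-D3(BJ)/def2-SVP in the gas phase on the substituted carbon at terminal nitrogen path, -76.9 kcal/mol, is lower than that on the substituted carbon at substituted nitrogen path, -75.0 kcal/mol.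

One comparison remains, with the energies taken at the level of the geometries themselves: the barrier in electronic energy above the separated molecules at B3LYP-D3(BJ)/def2-SVP in the gas phase on the substituted carbon at terminal nitrogen path, 12.4 kcal/mol, and that on the substituted carbon at substituted nitrogen path, 11.9 kcal/mol, are about the same.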